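I take the drawing as it stands: `Fc1c(F)c(F)c([C:2]#[N+:8][S-:3])c(F)c1F.CC(C)(C)[C:7]#[CH:4]>>CC(C)(C)[c:7]1[c:2](-c2c(F)c(F)c(F)c(F)c2F)[n:8][s:3][cH:4]1`. C2 carries the pentafluorophenyl ring. C2 is joined to N8, and N8 to S3. C7 carries the tert-butyl group. C4, its partner across the triple bond, carries one hydrogen. The step drawn here, read from left to right, is a 1,3-dipolar cycloaddition of a nitrile sulfide to an alkyne. I settle the bonds now. Two bonds form: C2-C7 and S3-C4. The product holds a five-membered ring, and the tert-butyl and pentafluorophenyl groups end up on neighbouring ring carbons.

What would one expect from this? The forecaster reasoned that the dipole was a reactive, high-energy species. The forecaster expected the tert-butyl group beside the pentafluorophenyl-bearing carbon to raise the barrier somewhat. The forecaster argued that two pi bonds traded for two sigma bonds should release a great deal of energy. It also expected the loss of an unstable dipole and the gain of a new ring to make the reaction strongly exothermic.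

Now I fix the terms of the count. The level is ωB97M-V/def2-TZVP//B3LYP-D3(BJ)/def2-SVP in the gas phase and the energies are given in electronic energy, unless something else is named; a barrier is counted from the separated molecules. The calculation finds a 13.6 kcal/mol barrier in electronic energy above the separated molecules at ωB97M-V/def2-TZVP//B3LYP-D3(BJ)/def2-SVP in the gas phase. The blind forecast of 16.0 kcal/mol for the barrier in electronic energy above the separated molecules at ωB97M-V/def2-TZVP//B3LYP-D3(BJ)/def2-SVP in the gas phase was 2.4 kcal/mol too high.

That is one number for one saddle point. I move on through the kinds of energy. Zero-point energy comes next, and I get a 14.1 kcal/mol barrier in electronic energy with zero-point energy above the separated molecules at ωB97M-V/def2-TZVP//B3LYP-D3(BJ)/def2-SVP in the gas phase. Enthalpy follows, with a 14.0 kcal/mol barrier in enthalpy above the separated molecules at ωB97M-V/def2-TZVP//B3LYP-D3(BJ)/def2-SVP in the gas phase. Free energy is the next stop, and there I find a 25.1 kcal/mol barrier in free energy (harmonic, 1 atm) above the separated molecules at ωB97M-V/def2-TZVP//B3LYP-D3(BJ)/def2-SVP in the gas phase.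

The low modes need a word. Grimme's treatment places each vibration's entropy between that of a harmonic oscillator and that of a free rotor, closer to the rotor the softer the vibration, while zero-point energy and enthalpy stay harmonic. That treatment brings a 26.8 kcal/mol barrier in free energy (low modes after Grimme, 1 atm) above the separated molecules at ωB97M-V/def2-TZVP//B3LYP-D3(BJ)/def2-SVP in the gas phase.

The standard state is my next question. Harmonic modes give a 23.2 kcal/mol barrier in free energy (harmonic, 1 M) above the separated molecules at ωB97M-V/def2-TZVP//B3LYP-D3(BJ)/def2-SVP in the gas phase. Grimme's low modes give a 24.9 kcal/mol barrier in free energy (low modes after Grimme, 1 M) above the separated molecules at ωB97M-V/def2-TZVP//B3LYP-D3(BJ)/def2-SVP in the gas phase.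

Now I change the starting point. The two molecules can meet in a complex, and I can count from there. This zero brings a 20.7 kcal/mol barrier in electronic energy above the complex of the two partners at ωB97M-V/def2-TZVP//B3LYP-D3(BJ)/def2-SVP in the gas phase. For free energy I note a 21.0 kcal/mol barrier in free energy (harmonic, 1 M) above the complex of the two partners at ωB97M-V/def2-TZVP//B3LYP-D3(BJ)/def2-SVP in the gas phase.

Last, I turn to where the step leads. The path ends with a reaction energy in electronic energy between the minima at the two ends of the path at ωB97M-V/def2-TZVP//B3LYP-D3(BJ)/def2-SVP in the gas phase that comes to -80.5 kcal/mol. I also note a reaction energy in electronic energy between the minima at the two ends of the path at B3LYP-D3(BJ)/def2-SVP in the gas phase that comes to -69.6 kcal/mol. The free molecules show a reaction energy in electronic energy between the separate, relaxed molecules of the two sides at ωB97M-V/def2-TZVP//B3LYP-D3(BJ)/def2-SVP in the gas phase that comes to -87.7 kcal/mol. The blind forecast of -62.0 kcal/mol for the reaction energy in electronic energy between the separate, relaxed molecules of the two sides at ωB97M-V/def2-TZVP//B3LYP-D3(BJ)/def2-SVP in the gas phase was 25.7 kcal/mol too high.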